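A: Bonds first, in this step. `[Pd+:5]<-1([C@@H:1]([CH2:6]c2cnc(nc2Nc2n[nH]c(c2)C)N[C@@H](C)c2ccc(F)cc2)C(OC)=O)<-[P:4](C)(C)CCC[P:3]1(C)C>>[PdH+:5]<-1<-2(<-[CH:6](c3cnc(nc3Nc3n[nH]c(c3)C)N[C@H](c3ccc(F)cc3)C)=[CH:1]1C(=O)OC)<-[P:4](C)(C)CCC[P:3]2(C)C` As drawn, Pd5-H6 forms, and C6-H6 breaks; C6 joins Pd5 as part of the bound alkene.

B: The step is the loss of a beta hydrogen from a cationic palladium alkyl to the metal.

A: What sits on the metal?

B: At the start Pd5 holds bis(dimethylphosphino)propane. The drawing leaves it out, but at the start H6 and C6 are already held by Pd5, an agostic contact. An arrow marks a ligand atom that lends electrons to the metal, and neighbouring carbons with arrows are held side-on as one unit. The system bears a single positive charge overall, and no counterion was included.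

A: C6 carries a pyrimidine ring, and C1 carries a methyl ester.

B: The source of both geometries and energies is the neural network potential OrbMol v2. Before any of that came a blind forecast.

B: The forecaster, given the structures, the kind of step and a remark on the starting form, and no number, reasoned that the agostic start had already paid much of the cost of the elimination, with C6-H6 stretched toward the vacant site on Pd5. It judged that only moving H6 onto the metal and rotating C1 and C6 toward a side-on alkene remained, and it therefore expected a small barrier. It took the diphosphine as a strong donor that left the metal rich enough to back-donate into the forming alkene and hold a hydride, though a hydride opposite P4 seemed somewhat penalised. It weighed the ester on C1 as helping back-donation while weakening donation to the cation, and the electron-rich ring on C6 as easing C6-H6 cleavage through stabilising positive build-up and conjugating with the new double bond. It judged the crowded hydride-alkene product mildly uphill, with the conjugation gained only partly offsetting the agostic stabilisation lost. It concluded that the reverse insertion had a very small barrier, which placed the saddle point late, resembling the hydride, with Pd5-H6 almost a full bond and C6-H6 largely broken.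

A: Now the calculation.

B: OrbMol v2 imitates ωB97M-V/def2-TZVPD, and a small network taught at that level on similar steps corrected its electronic energies. The electronic energies include no zero-point energy, and a hydrogen moves in this step. Values are gas-phase electronic energy, counted from the starting minimum. The computation gives a saddle point 4.5 kcal/mol above the start. The barrier comes from one initial conformer. On the barrier the forecaster gave 5.5 kcal/mol, which is 1.0 kcal/mol too high. The second minimum sits 1.9 kcal/mol above the first. The guess of 3.5 kcal/mol for the end minus the start was 1.6 kcal/mol too high. One barrier of the step, forward or back, lies near the method's error.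

A: And the distances?

B: C6-H6 passes from 1.20 Å in the starting form to 1.69 Å at the top of the barrier. On C6-H6 at the saddle the forecaster said 1.50 Å, which is 0.19 Å too short. At the top of the barrier Pd5-H6 is 1.59 Å, in the final form 1.56 Å. For Pd5-H6 at the saddle the guess came to 1.61 Å, 0.02 Å too long. Pd5-C6 runs from 2.31 Å in the starting form to 2.27 Å at the top of the barrier. Pd5-C1 passes from 2.07 Å in the starting form to 2.16 Å at the top of the barrier and to 2.28 Å in the final form. C1-C6 moves from 1.49 Å in the starting form to 1.41 Å at the top of the barrier and to 1.37 Å in the final form. Pd5-P4 is 2.25 Å in the starting form, 2.32 Å at the top of the barrier and 2.36 Å in the final form. At the top of the barrier Pd5-P3 comes to 2.27 Å; it is 2.33 Å in the starting form and 2.23 Å in the final form.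

A: And the final arrangement?

B: At the end the two groups on the bound alkene stand on opposite sides of the double bond. On Pd5, C1 lies opposite P3 at the start and the former H6 opposite P4 at the end; rearranged forms were not examined. Just this step of the cycle was calculated.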